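The reaction: `CC(=O)[CH:7]=[N+:3]=[N-:5].C[CH:6]=[S:9]>>CC(=O)[C@H:7]1[N:3]=[N:5][C@H:6](C)[S:9]1`. The step drawn here, read from left to right, is a 1,3-dipolar cycloaddition of a diazo compound to a thiocarbonyl group. Two new bonds have to be made, C7-S9 and N5-C6, and in the same step C7-N3 and S9-C6 each drop to a single bond. The diazo partner carries one hydrogen and an acetyl group on C7; N3 bears the formal plus charge and N5, the end nitrogen, the formal minus charge. The other partner is thioacetaldehyde, where C6 carries one hydrogen and a methyl group and is double-bonded to S9. The product is a neutral ring of five atoms, C7, N3, N5, C6 and S9, with a double bond between N3 and N5. In that ring, C7 and C6 are both stereocentres. As its zero a barrier has the separated molecules; nothing was optimised in a solvent model: the gas-phase geometries are kept, and the energy in such a model is computed on them as they are; barriers are told in electronic energy, at B3LYP-D3(BJ)/def2-SVP. The barrier of this step is 4.8 kcal/mol in the gas phase, 5.7 kcal/mol in a conductor-like polarizable continuum model of toluene, a shift of +0.9 kcal/mol with the change of medium. With 46 steps of this class counted, the barrier shifts by a median of +0.9 kcal/mol, in eight of ten steps by +0.4 kcal/mol to +1.4 kcal/mol; this step belongs to those counted and lies within that span. When a further step of the class is taken up, the barrier in the gas phase plus 0.9 kcal/mol serves as the estimate of the one in the conductor-like model of toluene, in most cases within 0.5 kcal/mol, the span's greatest distance from the median; that margin is on the change of medium alone; with 0.5 kcal/mol of margin on 0.9 kcal/mol, eight cases of ten share the sign of the shift, while its size runs from +0.4 kcal/mol to +1.4 kcal/mol. For the step at hand, 4.8 kcal/mol plus 0.9 kcal/mol gives 5.7 kcal/mol, the very value computed in the conductor-like model of toluene, to the tenth; without the 0.9 kcal/mol of the rule the gap is 0.9 kcal/mol.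

How often such an estimate holds was counted on some computed cases of the class; for further cases it may hold less often.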